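The forecaster thought of the four-membered ring before anything else. The structures are `O=[C:9]1[CH:5]=[C:7](C(F)(F)F)[C@@H:1]1Oc1ccccc1>>O=[C:9]=[CH:5]/[C:7](C(F)(F)F)=[CH:1]/Oc1ccccc1`.

As drawn, from left to right, this step is an electrocyclic ring opening of a cyclobutenone to a vinylketene.

What can be read off the drawing? The ring of the reactant has four atoms, all of them carbon. C9, C5, C7 and C1 are its members. C9 carries the carbonyl oxygen, C7 carries the trifluoromethyl group, and C1 carries the phenoxy group through its oxygen. One bond breaks and none forms. C9-C1 is the bond that breaks. C9-C5 rises to a double bond. C7-C1 rises to a double bond as well. C5-C7 drops to a single bond. In the product C9 is the ketene carbon. Neither the phenoxy group nor the trifluoromethyl group gains or loses a bond as drawn.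

How high should the barrier be? The forecaster reasoned from the ring without substituents. It expected the phenoxy group to ease the opening. The forecaster argued that a lone pair on the oxygen at C1 should mix with the antibonding orbital of the breaking bond. The forecaster judged the trifluoromethyl group on C7 to be of secondary weight, since that carbon would only rehybridize between two trigonal forms. It reasoned that this group should draw electron density from the emerging diene, and that its effect should stay small next to the phenoxy group. The forecaster concluded that the barrier should lie under that of the unsubstituted ring.

What should the transition state look like? The forecaster reasoned that C9-C1 would be clearly stretched there. The forecaster inferred the size of that stretch from ring openings of this class. It concluded that the transition state would be central.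

How high is the climb? Energies are given in electronic energy at ωB97M-V/def2-TZVP//B3LYP-D3(BJ)/def2-SVP in the gas phase, unless something else is named, and a barrier is counted from the minimum at the reactant end of the path. For this ring opening the calculation finds a barrier in electronic energy above the minimum at the reactant end of the path at ωB97M-V/def2-TZVP//B3LYP-D3(BJ)/def2-SVP in the gas phase that comes to 24.6 kcal/mol. The blind forecast of 24.0 kcal/mol for the barrier in electronic energy above the minimum at the reactant end of the path at ωB97M-V/def2-TZVP//B3LYP-D3(BJ)/def2-SVP in the gas phase lies 0.6 kcal/mol under the calculated value and counts as a hit.

How do the two ends of the path compare? Between them stands a reaction energy of -3.0 kcal/mol in electronic energy between the minima at the two ends of the path at ωB97M-V/def2-TZVP//B3LYP-D3(BJ)/def2-SVP in the gas phase.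

What does the path look like between those ends? The path runs in one stage.

How long is the breaking bond at the top of the climb? The optimised structures take it from C9-C1 measuring 1.58 Å at the reactant end of the path to C9-C1 measuring 2.07 Å at the transition state. The forecast of 2.08 Å for C9-C1 is 0.01 Å longer than the calculated value and counts as a hit.

What happens to the charges on the two atoms of that bond? The charges are IAO charges and the bond orders are of Wiberg's kind, in the IAO basis, at B3LYP-D3(BJ)/def2-SVP. The carbonyl carbon holds a charge of 0.36 e on C9 at the reactant end of the path and then a charge of 0.37 e on C9 at the transition state. The carbon with the phenoxy group holds a charge of 0.04 e on C1 at the reactant end of the path and then a charge of 0.00 e on C1 at the transition state.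

How far have the four bonds come at the saddle point? The breaking bond shows a C9-C1 bond order of 0.41, and C9-C1 has made 56% of its change in bond order. On the ketene side stands a C9-C5 bond order of 1.32. On the side of the phenoxy group stands a C7-C1 bond order of 1.27. Between the two lies a C5-C7 bond order of 1.42.

Where on the path does that place the saddle point? The blind forecast that the transition state would be central holds: this is a central transition state.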